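`CC(=O)c1cccc(-[n:5]2[n:8][c:4](C)[o:6][c:2]2=O)c1`

The bonds to settle are C4-O6 and N5-C2, in this reaction: `CC(=O)c1cccc(-[n:5]2[n:8][c:4](C)[o:6][c:2]2=O)c1>>CC(=O)c1cccc([N-:5][N+:8]#[C:4]C)c1.O=[C:2]=[O:6]`. As drawn, from left to right, this step is a loss of carbon dioxide from a 1,3,4-oxadiazol-2(3H)-one to a nitrile imine.

The left side is one neutral molecule: a benzene ring with two substituents in a meta relation, an acetyl group and a five-membered heterocycle holding two nitrogens, one oxygen and two carbons. The heterocycle is tied to the benzene ring through N5, whose other two neighbours are N8 and C2. N8 is joined to C4 by a double bond. C4 carries a methyl group and is also bonded to O6, the oxygen that bridges C4 and C2. C2 carries a carbonyl oxygen outside the ring, an atom with no label in the drawing.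

The right side is two molecules. One is an open chain: the same acetyl-bearing benzene ring on N5, then N8, then C4 with its methyl group. N5 has a formal negative charge there and N8 a formal positive charge. The other is carbon dioxide, made up of C2, O6 and the unlabelled carbonyl oxygen.

Two bonds break, C4-O6 and N5-C2, and the heterocycle is gone. No new pair of atoms is joined on the product side. Two of the existing links change their drawn order. C4-N8 rises to a triple bond. C2-O6 rises to a double bond. C4 now has N8 and the methyl carbon as its neighbours, and N5 has N8 and a benzene carbon.

All energies are electronic energies in the gas phase; by reaction energy is meant the difference between the separate, relaxed molecules of the two sides; both levels are run on one set of geometries, from B3LYP-D3(BJ)/def2-SVP. For this step the calculation gives a reaction energy of 44.0 kcal/mol at B3LYP-D3(BJ)/def2-SVP and of 36.9 kcal/mol at B3LYP-D3(BJ)/def2-TZVP, a shift of -7.1 kcal/mol. For this class (111 counted steps), the same change of level shifts the reaction energy by -7.5 kcal/mol in the median, by -7.9 kcal/mol to -6.9 kcal/mol in eight of ten; among those counted, this step lies inside that span. For a further step of this class, take 7.5 kcal/mol off its reaction energy at B3LYP-D3(BJ)/def2-SVP to estimate the one at B3LYP-D3(BJ)/def2-TZVP, usually to within 0.6 kcal/mol, that span's farthest reach from its median; the margin is on the shift between the two levels alone, not on how accurate either level is. This step by the rule: 44.0 kcal/mol less 7.5 kcal/mol comes to 36.5 kcal/mol; at B3LYP-D3(BJ)/def2-TZVP the calculation gives 36.9 kcal/mol; the difference, 0.4 kcal/mol, is inside the margin.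

How often such an estimate holds was counted on some computed cases of the class; for further cases it may hold less often.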